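`C1CC1[N+:1](=[CH2:7])[O-:5].O=C(C(F)(F)F)[CH:2]=[CH2:8]`

I start with the ring of five atoms in which the bonds change: N1, C7, C2, C8 and O5. Three of them come from `C1CC1[N+:1](=[CH2:7])[O-:5]`. There C7 is a methylene carbon doubly bonded to N1, and O5 carries the negative formal charge beside the positive N1. The other two come from `O=C(C(F)(F)F)[CH:2]=[CH2:8]`. C2 bears the ketone carbon, and that carbon holds the trifluoromethyl group. C8 is the free methylene end.

Now I close the ring. C7-C2 forms. O5-C8 forms. C7-N1 drops to a single bond. C2-C8 drops to a single bond. The formal charges on N1 and O5 vanish. What I get is `O=C(C(F)(F)F)[C@@H:2]1[CH2:7][N:1](C2CC2)[O:5][CH2:8]1`, a saturated ring with the cyclopropyl group still on N1. The shape of the transition state is endo, with the enone s-cis.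

How high is the saddle point? That question has several answers. Which kind of energy do I mean? Which level do I take? I fix a convention before I quote anything: the level is ωB97M-V/def2-TZVP//B3LYP-D3(BJ)/def2-SVP in the gas phase and the energies are given in electronic energy, unless something else is named; a barrier is counted from the separated molecules.

I begin with the bare electronic energy. The computed result is a 2.9 kcal/mol barrier in electronic energy above the separated molecules at ωB97M-V/def2-TZVP//B3LYP-D3(BJ)/def2-SVP in the gas phase.

Next I add the vibrations at rest. That gives a 4.6 kcal/mol barrier in electronic energy with zero-point energy above the separated molecules at ωB97M-V/def2-TZVP//B3LYP-D3(BJ)/def2-SVP in the gas phase. Then the thermal terms. With them the calculation finds a 4.0 kcal/mol barrier in enthalpy above the separated molecules at ωB97M-V/def2-TZVP//B3LYP-D3(BJ)/def2-SVP in the gas phase.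

For this saddle point I next obtain a 17.3 kcal/mol barrier in free energy (harmonic, 1 atm) above the separated molecules at ωB97M-V/def2-TZVP//B3LYP-D3(BJ)/def2-SVP in the gas phase. The free energy of activation is the free energy of the saddle point minus that of the chosen starting state, and it is the quantity that enters the rate constant. As a shift, going from electronic energy to free energy (harmonic, 1 atm) at B3LYP-D3(BJ)/def2-SVP in the gas phase raises the barrier, counted from the separated molecules, by 14.4 kcal/mol.

What do the low modes do? Treated the other way, they lead to an 18.3 kcal/mol barrier in free energy (low modes after Grimme, 1 atm) above the separated molecules at ωB97M-V/def2-TZVP//B3LYP-D3(BJ)/def2-SVP in the gas phase. What does the standard state do? With the harmonic treatment the answer is a 15.4 kcal/mol barrier in free energy (harmonic, 1 M) above the separated molecules at ωB97M-V/def2-TZVP//B3LYP-D3(BJ)/def2-SVP in the gas phase. With both changes made I arrive at a 16.4 kcal/mol barrier in free energy (low modes after Grimme, 1 M) above the separated molecules at ωB97M-V/def2-TZVP//B3LYP-D3(BJ)/def2-SVP in the gas phase.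

One kind of energy, then, and I turn to the level. I go back to the electronic energy and leave the geometries alone. Side by side: keeping the structures of the saddle point and of the minima on both sides as B3LYP-D3(BJ)/def2-SVP gave them, the barrier in electronic energy above the separated molecules in the gas phase is -1.6 kcal/mol at B3LYP-D3(BJ)/def2-SVP, 3.2 kcal/mol at ωB97X-D/6-311+G(d,p), 0.1 kcal/mol at ωB97X-D/def2-SVP and 2.9 kcal/mol at ωB97M-V/def2-TZVP.

I also want each step away from the geometry's own level. For the small basis, going from B3LYP-D3(BJ)/def2-SVP to ωB97X-D/def2-SVP//B3LYP-D3(BJ)/def2-SVP, in electronic energy in the gas phase, raises the barrier, counted from the separated molecules, by 1.7 kcal/mol. For the other basis, going from B3LYP-D3(BJ)/def2-SVP to ωB97X-D/6-311+G(d,p)//B3LYP-D3(BJ)/def2-SVP, in electronic energy in the gas phase, raises the barrier, counted from the separated molecules, by 4.8 kcal/mol.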